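Trace the step `C[n:6]1[n:5][n:9][c:1](-c2ccccc2-c2ccccc2)[n:8]1>>C[N-:6][N+:8]#[C:1]c1ccccc1-c1ccccc1.[N:5]#[N:9]` along its path from the reactant end to the product end, and give the position of the transition state and the height of the barrier.

Start at the reactant end, with `C[n:6]1[n:5][n:9][c:1](-c2ccccc2-c2ccccc2)[n:8]1` as drawn and every bond in place. The molecule holds a five-membered ring of four nitrogen atoms and one carbon atom, running C1, N8, N6, N5, N9 and back to C1. N6 carries the methyl group. C1 carries an aryl group, a benzene ring with a phenyl group on the carbon next to the point of attachment. N5, N8 and N9 carry no substituent. The right side of the arrow shows two species. One is `[N:5]#[N:9]`, made of N5 and N9. The other is `C[N-:6][N+:8]#[C:1]c1ccccc1-c1ccccc1`, in which the methyl group still stands on N6, the aryl group still stands on C1, and the chain runs N6, N8, C1, with a negative charge on N6 and a positive charge on N8. Comparing the two sides, two bonds break: C1-N9 and N6-N5. Both are ring bonds: C1-N9 joins the carbon to one nitrogen of the leaving pair, and N6-N5 joins the methyl-bearing nitrogen to the other. C1 stays bonded to N8, and N8 to N6, on both sides. The ring is gone on the right, where C1-N8 is drawn as a triple bond, and so is N5-N9.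

The step drawn here, read from left to right, is a loss of dinitrogen from a 2,5-disubstituted tetrazole to a nitrile imine.

Two conventions serve for reading the path. By bond order is meant the Wiberg bond order in the IAO basis. Unless something else is named, an energy here is an electronic energy at B3LYP-D3(BJ)/def2-SVP in the gas phase, and a barrier is counted from the minimum at the reactant end of the path.

The atoms to look at are C1 and N9, and N6 and N5, the two pairs whose bonds break: at 24% of the stretch of the path in which the bonds change the electronic energy at B3LYP-D3(BJ)/def2-SVP in the gas phase is 28.5 kcal/mol above the minimum at the reactant end of the path, with C1-N9 at 1.41 Å (bond order 1.13), N6-N5 at 1.81 Å (0.75). The path has a single stage.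

Where does the transition state lie? The transition state comes at 54% of the stretch of the path in which the bonds change. Judged by how far the bond changes have come, the transition state is late.

How high is the barrier? The climb comes out as a 41.6 kcal/mol barrier in electronic energy above the minimum at the reactant end of the path at B3LYP-D3(BJ)/def2-SVP in the gas phase. Beside it stands a 50.0 kcal/mol barrier in electronic energy above the minimum at the reactant end of the path at ωB97M-V/def2-TZVP//B3LYP-D3(BJ)/def2-SVP in the gas phase.

Then the bonds to read are again C1-N9 and N6-N5: at 98% of the stretch of the path in which the bonds change the electronic energy at B3LYP-D3(BJ)/def2-SVP in the gas phase is 28.4 kcal/mol above the minimum at the reactant end of the path, with C1-N9 at 2.41 Å (bond order 0.08), N6-N5 at 2.54 Å (0.08). At 98% of that stretch the path is not yet at its end: the energy there lies 8.2 kcal/mol above the minimum at the product end of the path. The step has a 20.2 kcal/mol reaction energy in electronic energy between the minima at the two ends of the path at B3LYP-D3(BJ)/def2-SVP in the gas phase.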